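As drawn in `Fc1cc(F)cc([C:4]#[N+:5][N-:7][C:2](c2ccccc2)=[O:3])c1`, C4 carries a phenyl ring with two fluorine atoms, each meta to the ring carbon bonded to C4, and C2 carries a phenyl ring with no substituent. The product of the step is `Fc1cc(F)cc(-[c:4]2[o:3][c:2](-c3ccccc3)[n:7][n:5]2)c1`. As drawn, from left to right, this step is a ring closure of an N-acyl nitrile imine to a 1,3,4-oxadiazole. The reactant is an open chain of C4, N5, N7, C2 and O3, with C4 and O3 as its two end atoms. It is neutral overall, with a formal positive charge on N5 and a formal negative charge on N7. C4 is joined to N5 by a triple bond, and C2 is joined to O3 by a double bond. The product carries no formal charges. It contains a five-membered ring of two carbon atoms, two nitrogen atoms and one oxygen atom. On the product side, the new bond is C4-O3, which closes that ring, and no bond of the reactant is gone. With the ring drawn in localised bonds, C4-N5 drops to a double bond. C2-O3 drops to a single bond. N7-C2 rises to a double bond. O3 has C2 as its one neighbour in the reactant and has both C2 and C4 as neighbours in the product. C4 has two neighbours in the reactant, N5 and a carbon of the fluorinated ring, and gains O3 as its third in the product. All energies are electronic energies in the gas phase; only the level of the energy changes: the geometries are those of B3LYP-D3(BJ)/def2-SVP; by reaction energy is meant the difference between the reactant and the product, each at its lowest located minimum. For this step the calculation gives a reaction energy of -39.1 kcal/mol at M06-2X/def2-TZVP and of -42.4 kcal/mol at ωB97M-V/def2-TZVP: the reaction energy shifts by -3.3 kcal/mol. Over 134 counted steps of this class, the shift has its median at -3.3 kcal/mol; -3.6 kcal/mol to -3.1 kcal/mol holds eight of ten; among those counted, this step lies inside that span. Given a further step of the class, the estimate of the reaction energy at ωB97M-V/def2-TZVP is the value at M06-2X/def2-TZVP less 3.3 kcal/mol, allowing 0.3 kcal/mol, as far as that span reaches from the median; what the margin covers is the shift's spread among the counted steps, not the error of either level. On this step -39.1 kcal/mol less 3.3 kcal/mol gives -42.4 kcal/mol, which is the value computed at ωB97M-V/def2-TZVP to the tenth.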